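`CO/[CH:2]=[CH:9]/[CH:3]=[CH2:4].CC[C:5]#[C:6]C(=O)C(F)(F)F`

Six atoms, C2, C9, C3, C4, C6 and C5, make up the ring of reacting atoms at the saddle point of the step `CO/[CH:2]=[CH:9]/[CH:3]=[CH2:4].CC[C:5]#[C:6]C(=O)C(F)(F)F>>CC[C:5]1=[C:6](C(=O)C(F)(F)F)[CH2:4][CH:3]=[CH:9][C@H:2]1OC`. One partner, `[CH2:4]=[CH:3]/[CH:9]=[CH:2]/OC`, is a chain of four carbons, C2, C9, C3 and C4, with a methoxy group on C2 and a methylene end at C4; C9-C2 and C4-C3 are its double bonds. The other partner, `CC[C:5]#[C:6]C(=O)C(F)(F)F`, holds the triple bond C6-C5, with an ethyl group on C5 and a trifluoromethyl ketone group on C6. Two new bonds, C4-C6 and C2-C5, close the six-membered carbon ring of `CC[C:5]1=[C:6](C(=O)C(F)(F)F)[CH2:4][CH:3]=[CH:9][C@H:2]1OC`. C3-C9 rises to a double bond, C4-C3 and C9-C2 drop to single bonds, and C6-C5 drops to a double bond. As drawn, from left to right, this step is a Diels-Alder reaction with an alkyne as the dienophile. Turning an acyl group about its bond to the alkyne carbon can give more than one saddle point, and only one of them is given here, so its barrier is not shown to be the lowest; a check of eight reactions of amide, aldehyde, trifluoromethyl ketone and diester alkynes (b3lyp-d3bj with def2-svp, up to five starts each) found two to four, the two lowest about the same in height on six, close on two.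

The saddle point and the minima on both sides were optimised at B3LYP-D3(BJ)/def2-SVP, and B3LYP-D3(BJ)/def2-TZVP and M06-2X/def2-TZVP enter as single points on those structures. How high is the barrier at each of these levels, and how far apart do the numbers lie? What is the reaction energy at each of them? What follows is electronic energy at B3LYP-D3(BJ)/def2-SVP in the gas phase, with each barrier counted from the separated molecules, wherever nothing else is named. To begin with the change of basis set, going from B3LYP-D3(BJ)/def2-SVP to B3LYP-D3(BJ)/def2-TZVP//B3LYP-D3(BJ)/def2-SVP, in electronic energy in the gas phase, raises the barrier, counted from the separated molecules, by 3.9 kcal/mol. For the remaining level, going from B3LYP-D3(BJ)/def2-SVP to M06-2X/def2-TZVP//B3LYP-D3(BJ)/def2-SVP, in electronic energy in the gas phase, raises the barrier, counted from the separated molecules, by 6.5 kcal/mol.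

Now the barriers themselves, in the same order of levels. The level of the optimisation yields a barrier that comes to 12.1 kcal/mol in electronic energy above the separated molecules at B3LYP-D3(BJ)/def2-SVP in the gas phase. The next single point gives a barrier that comes to 16.0 kcal/mol in electronic energy above the separated molecules at B3LYP-D3(BJ)/def2-TZVP//B3LYP-D3(BJ)/def2-SVP in the gas phase. The remaining single point gives a barrier that comes to 18.6 kcal/mol in electronic energy above the separated molecules at M06-2X/def2-TZVP//B3LYP-D3(BJ)/def2-SVP in the gas phase.

The two ends of the step are the separated partners and the ring product. For this pair, the level of the optimisation yields a -58.1 kcal/mol reaction energy in electronic energy between the separate, relaxed molecules of the two sides at B3LYP-D3(BJ)/def2-SVP in the gas phase. The next single point gives a -48.7 kcal/mol reaction energy in electronic energy between the separate, relaxed molecules of the two sides at B3LYP-D3(BJ)/def2-TZVP//B3LYP-D3(BJ)/def2-SVP in the gas phase. The remaining single point gives a -53.5 kcal/mol reaction energy in electronic energy between the separate, relaxed molecules of the two sides at M06-2X/def2-TZVP//B3LYP-D3(BJ)/def2-SVP in the gas phase.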